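How far along its path does the saddle point of this step lie, and where does that place it among the steps of its class?

At the reacting atoms of `N#Cc1ccc([C:4]2=[CH:2][CH:3]=[CH:1][CH2:8][S:5](=O)(=O)[CH2:7]2)cc1>>N#Cc1ccc([C:4](/[CH:2]=[CH:3]\[CH:1]=[CH2:8])=[CH2:7])cc1.O=[S:5]=O`, the groups as drawn are these. S5 carries two doubly bonded oxygens, and its two carbon neighbours, C7 and C8, are methylene carbons with no substituent. Next to C7 stands C4, which bears a phenyl ring with a cyano group para to C4. Next to C8 stands C1, which carries one hydrogen and no other group, and C2 and C3 each carry one hydrogen as well.

The reactant `N#Cc1ccc([C:4]2=[CH:2][CH:3]=[CH:1][CH2:8][S:5](=O)(=O)[CH2:7]2)cc1` is a seven-membered ring whose atoms run in the order C4, C2, C3, C1, C8, S5, C7 and back to C4. Sulfur is the one atom in that ring that is not carbon. The ring holds two carbon-carbon double bonds, one between C4 and C2 and one between C3 and C1, and a single bond between C2 and C3 joins them. The product `[CH2:8]=[CH:1]/[CH:3]=[CH:2]\[C:4](=[CH2:7])c1ccc(C#N)cc1` is an open chain of six carbons in the order C7, C4, C2, C3, C1, C8, with three double bonds and the cyanophenyl group on C4. The second product, `O=[S:5]=O`, is S5 with its two oxygens.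

The step drawn here, read from left to right, is a cheletropic loss of sulfur dioxide from a 2,7-dihydrothiepine 1,1-dioxide to a hexa-1,3,5-triene whose middle double bond is cis along the chain.

Two bonds break, C8-S5 and C7-S5, and S5 is the atom they share. Once both are gone, the seven-membered ring is open and S5 leaves with its two oxygens as a separate molecule. The bonds of the carbon chain change as well: C4-C7 rises to a double bond, C3-C2 rises to a double bond and C8-C1 rises to a double bond. In the same step, C2-C4 drops to a single bond and C1-C3 drops to a single bond. C7 and C8, each bonded to S5 in the reactant, become the two methylene ends of the chain. The cyanophenyl group stays on C4 and is drawn unchanged, and C4 becomes an inner carbon of the chain. The two breaking bonds differ as drawn: C7 stands beside the aryl-bearing C4, and C8 stands beside C1 with its hydrogen.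

At B3LYP-D3(BJ)/def2-SVP in the gas phase: electronic energies, counted from the minimum at the reactant end of the path; a bond's progress is the share made of its change in Wiberg bond order between the path's two ends. The barrier comes to 21.3 kcal/mol, the reaction energy to +12.3 kcal/mol. At the saddle point C8-S5 measures 2.56 Å (bond order 0.17) and C7-S5 measures 2.22 Å (bond order 0.36). There the two breaking bonds have come 65% of their way on the mean; in its class, 106 steps computed alike, the median is 64% and eight of ten lie between 59% and 67%: this step lies inside that span. Up to a reaction energy of +12.3 kcal/mol, their median, these steps make up the less uphill half, with saddle points at a median of 63%; the other half at 65%: 2 points apart, the less uphill half the less far along, but step by step the tie is weak (a correlation of +0.47 between reaction energy and progress; under +0.50): in this class the two halves do not part clearly; this step is of the less uphill half. Three classes, computed alike and ordered by their median reaction energies, each with that median and, behind it, the median of how far the bonds have come at its saddle points: 259 steps of the kind a loss of carbon dioxide from a dioxazolone to an isocyanate (the Lossen type): -46.1 kcal/mol, 45%; 1,493 steps of the kind a 1,3-dipolar cycloaddition of a nitrile oxide to an alkene: -34.6 kcal/mol, 26%; this step's own class, 106 steps: +12.3 kcal/mol, 64%. In this step's class the bonds have come within 5 points of the class's median in eight of ten or more of the steps: so much to allow for on a next step of the class. On the same geometries the more reliable ωB97M-V/def2-TZVP gives this step a barrier of 38.1 kcal/mol and a reaction energy of +21.9 kcal/mol. At ωB97M-V/def2-TZVP the median reaction energy for this step's class would be about +22 kcal/mol in place of +12.3 kcal/mol. At ωB97M-V/def2-TZVP the median reaction energy for the 1,3-dipolar cycloaddition of a nitrile oxide to an alkene would be about -45 kcal/mol in place of -34.6 kcal/mol.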